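The question asks which bonds change in `C[Se@@:6](=[O:3])[C:7](C)(CC1CCC1)[CH3:2]>>C[Se:6][OH:3].C[C:7](CC1CCC1)=[CH2:2]` and what barrier the calculation gives for that step. In the reactant `C[Se@@:6](=[O:3])[C:7](C)([CH3:2])CC1CCC1`, Se6 carries a methyl group, the oxygen O3 through a double bond, and C7, and it is drawn with a defined configuration. C7 carries Se6, a methyl group, a cyclobutylmethyl group and the methyl carbon C2, which bears H2. As drawn, from left to right, this step is a selenoxide syn elimination. H2 passes from C2 to O3: the H2-C2 bond breaks and the H2-O3 bond forms. The C7-Se6 bond breaks in the same step, and C2-C7 rises to a double bond. The selenium-oxygen bond is drawn double in the reactant and single in the product `C[Se:6][OH:3]`, where selenium bears the methyl group and a hydroxyl group made of O3 and the former H2. The other product, `[CH2:2]=[C:7](C)CC1CCC1`, is an alkene: C2 is its methylene end, and C7 bears the methyl group and the cyclobutylmethyl group. Barriers are heights above the reactant at its lowest located minimum; a solvent model enters by single points alone, on the geometries optimised in the gas phase; barriers are told in electronic energy, at B3LYP-D3(BJ)/def2-SVP. This step has a barrier of 19.9 kcal/mol in a conductor-like polarizable continuum model of acetonitrile and one of 19.4 kcal/mol in the SMD (solvation model based on density) continuum model of acetonitrile; the shift with the change of model is -0.5 kcal/mol. With 148 steps of this class counted, a median shift of -0.4 kcal/mol is found, and a span of -0.7 kcal/mol to -0.1 kcal/mol for eight of ten; this step belongs to those counted and lies within that span. If a further step of this class is in question, the class's rule gives that step's barrier in the SMD model of acetonitrile as the one in the conductor-like model of acetonitrile less 0.4 kcal/mol, the margin being 0.3 kcal/mol (so far does the span reach from its median); no error of a continuum model is in that margin, only the spread of the shift; with 0.3 kcal/mol of margin on 0.4 kcal/mol, eight cases of ten share the sign of the shift, while its size runs from -0.7 kcal/mol to -0.1 kcal/mol: which way is settled, how far is not. This step's barrier by the rule is 19.9 kcal/mol less 0.4 kcal/mol, which is 19.5 kcal/mol; in the SMD model of acetonitrile the calculation finds 19.4 kcal/mol; the gap, 0.1 kcal/mol, lies inside the margin; the barrier in the conductor-like model of acetonitrile, left as it is, lies 0.5 kcal/mol from the value computed in the SMD model of acetonitrile. On the same geometries the more reliable ωB97M-V/def2-TZVP puts this step's gas-phase barrier 7.8 kcal/mol higher than B3LYP-D3(BJ)/def2-SVP does.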